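Question: which bonds have to be made, and which have to change, when the two molecules in `C[Si](C)(C)[CH:9]=[N+:1]=[N-:7].N#C[C:5]#[C:2]C#N>>C[Si](C)(C)[C@H:9]1[N:1]=[N:7][C:2](C#N)=[C:5]1C#N` combine?

The step drawn here, read from left to right, is a 1,3-dipolar cycloaddition of a diazo compound to an alkyne.

Two bonds have to be made: C9-C5 and N7-C2. The bond C9-N1 drops to a single bond, and C5-C2 drops to a double bond. N1-N7 is drawn as a double bond on both sides of the equation. No atom leaves: every atom of the two molecules stands in the product.

The diazo compound is trimethylsilyldiazomethane, a chain of three heavy atoms, C9, N1 and N7. C9 bears one hydrogen and a trimethylsilyl group, whose silicon carries three methyl groups. C9 is doubly bonded to N1. N1 bears a formal positive charge, and the terminal atom N7 bears a formal negative charge. The alkyne is dicyanoacetylene: C5 and C2 are joined by a triple bond, and each of these two carbons bears one cyano group and nothing else.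

The carbon end of the diazo chain, C9, pairs with C5, and the nitrogen end, N7, pairs with C2. At the saddle point the reacting atoms C9, N1, N7, C2 and C5 form a ring of five atoms.

The product is a five-membered ring with no formal charges. Its new bonds are C9-C5 and N7-C2. C9 is a ring carbon bearing the hydrogen and the trimethylsilyl group, and it is drawn as a stereocentre. C2 and C5 each bear their cyano group on the ring.

Both barriers are electronic energies in the gas phase, counted from the separated molecules, on geometries from B3LYP-D3(BJ)/def2-SVP.

This step's barrier reads 12.6 kcal/mol at B3LYP/def2-SVP and 3.4 kcal/mol at B3LYP-D3(BJ)/def2-SVP, a move by -9.2 kcal/mol.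

The 226 steps of its class computed alike show -7.9 kcal/mol in the median for that change, eight of ten between -9.7 kcal/mol and -6.2 kcal/mol: this step lies inside that span.

For a next step of this class computed alike: add the class's median to the barrier at B3LYP/def2-SVP and allow for 1.8 kcal/mol: so near the sum came to the barrier at B3LYP-D3(BJ)/def2-SVP in eight of ten or more of these steps.

Tried on this step: 4.7 kcal/mol expected, 3.4 kcal/mol found at B3LYP-D3(BJ)/def2-SVP: off by 1.3 kcal/mol, inside the allowance.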